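`C1[CH2:1][N:3]([CH2:4]CO1)[C:5](=[O:7])[c:2]1cc(n[n:6]1C)-c1ccc(cc1)Cl`

You asked what turns here: the morpholine ring moves, swinging about C5-N3, the bond from its nitrogen to the carbonyl carbon. `C1[CH2:1][N:3]([CH2:4]CO1)[C:5](=[O:7])[c:2]1cc(n[n:6]1C)-c1ccc(cc1)Cl` The carbonyl carbon C5 also holds the pyrazole at C2, which carries a methyl on N6 and a chlorophenyl group further round the ring, while C1 and C4 are the two ring methylenes on N3. No bond forms or breaks: this is a turn around the carbon-nitrogen bond of a tertiary amide. In the form it leaves C1 stands on the side of O7, and in the form it reaches C4 does. Both energies and geometries were produced by OrbMol v2 (a neural network potential). C1 and C4 are alike in the drawing, so any gap between the ends comes from the shape of the rest.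

The forecaster read the barrier as mainly the cost of breaking the donation from N3 into the carbonyl. A simple dialkyl amide served as the reference, and several features seemed to pull the cost below it. The pyrazole on C5 looked like a weak competitor for the carbonyl that also crowded the amide, and the methyl on N6 seemed to force that ring out of the amide plane, leaving the start somewhat strained. The morpholine oxygen was taken to withdraw electron density through its bonds, making N3 a poorer donor, and crowding between the pyrazole and the methylene beside N3 was expected to ease at the saddle. Against this, the forecaster judged the pyrazole fairly electron-poor, which made the carbonyl more demanding and restored a little of the cost. The pyrazole was also pictured turning towards conjugation with the carbonyl at the saddle, for some stabilisation. At that point N3 was expected to be pyramidal, with its lone pair out of conjugation and the axis stretched to a near single bond.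

Now the calculation. The potential was trained to match ωB97M-V with def2-TZVPD. Take the path in order: in the form it leaves the torsion angle O7-C5-N3-C4 is about 160°, at the saddle point 61°, in the form it reaches about 5°. The torsion angle O7-C5-N3-C1 passes from about 0° through -61° in the transition state to about -160°. At the saddle point both groups on N3 lean toward O7, one on each face of the carbonyl plane. C5-N3 goes from 1.36 Å in the form it leaves to 1.44 Å at the saddle and to 1.36 Å in the form it reaches. For the axis at the saddle point the guess came to 1.45 Å, 0.01 Å too long. The angle sum at N3 moves from 358° through about 330° at the transition state to 357°. C5-O7 goes from 1.22 Å through 1.21 Å in the transition state to 1.22 Å. In the form it leaves C5-C2 is 1.49 Å, at the saddle point 1.46 Å, in the form it reaches 1.49 Å. A turn about C2-C5 comes with the motion. The twist about C2-C5 (zero when flat) goes from about 40° in the form it leaves to about 0° at the saddle point and to about 35° in the form it reaches.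

Now to the height of the crossing. Gas-phase electronic energy is meant, measured from the starting minimum, where nothing else is named. The path passes through a saddle point 11.3 kcal/mol above the start in electronic energy, and the same crossing carries a barrier of 11.9 kcal/mol in free energy at 298 K, low modes after Grimme. The barrier comes from a single starting conformer. The forecast gets its verdict here: for the barrier in electronic energy the guess stood at 13.5 kcal/mol, 2.2 kcal/mol too high. The end minus the start comes to -0.2 kcal/mol in electronic energy, and the two count as level. In free energy at 298 K, end minus start is 0.3 kcal/mol. Just one of the two paths over the top was computed.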